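`COC(=O)[C:7](S(C)(=O)=O)=[N+:4]=[N-:6].FC(F)(F)C[C:2]#[CH:3]`

The ring of atoms in which the bonds change has five members at the saddle point: C7, N4 and N6 from the diazo compound, C2 and C3 from the alkyne, in the reaction `COC(=O)[C:7](S(C)(=O)=O)=[N+:4]=[N-:6].FC(F)(F)C[C:2]#[CH:3]>>COC(=O)[C@@:7]1(S(C)(=O)=O)[N:4]=[N:6][C:2](CC(F)(F)F)=[CH:3]1`. Take the partners one at a time. `COC(=O)[C:7](=[N+:4]=[N-:6])S(C)(=O)=O` has no hydrogen on its diazo carbon C7, which bears N4 through a double bond, a methyl ester group and a methylsulfonyl group. N4 carries the formal plus charge, and the end nitrogen N6 carries the formal minus charge. `[CH:3]#[C:2]CC(F)(F)F` is a terminal alkyne: C3 is the end carbon with the hydrogen on it, and C2 bears a methylene group, which in turn bears the trifluoromethyl group.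

So which end goes to which? Reading the product `COC(=O)[C@:7]1(S(C)(=O)=O)[CH:3]=[C:2](CC(F)(F)F)[N:6]=[N:4]1` as drawn, the diazo carbon C7 is bonded to the alkyne end C3, and the end nitrogen N6 is bonded to the substituted carbon C2. C7-C3 and N6-C2 are the two new bonds, and no bond breaks. C7-N4 drops to a single bond, and C3-C2 goes from triple to double. N4-N6 is drawn as a double bond on both sides of the arrow. Both formal charges are gone in the product, where N4 and N6 are plain ring nitrogens. C7 is now a ring carbon with four single bonds, to N4, to C3, to the ester carbon and to sulfur, and it is a stereocentre as drawn. C3 keeps its hydrogen, C2 keeps its methylene group, and the double bond between them stays in the ring.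

How high is the barrier to this ring closure? Each number in a solvent rests on single points at the gas-phase geometries, in electronic energy at B3LYP-D3(BJ)/def2-SVP, and is set against the gas phase; the barrier is counted from the complex of the two partners; up to 0.5 kcal/mol counts as about the same. The calculation gives a barrier of 25.5 kcal/mol in the gas phase for this ring closure. Acetonitrile lowers the barrier by 0.4 kcal/mol in the conductor-like model and lowers it by 1.4 kcal/mol in SMD: the first counts as about the same as in the gas phase. Toluene lowers the barrier by 0.2 kcal/mol in the conductor-like model and lowers it by 1.1 kcal/mol in SMD: the first counts as about the same as in the gas phase. Between the two solvents in the conductor-like model the barrier differs by 0.2 kcal/mol, which counts as about the same. By charge is meant the IAO charge. The labelled atoms are the diazo carbon C7, its nitrogens N4 and N6, and the alkyne carbons C2 and C3: C7-C3 and N6-C2 form, C7-N4 drops to a single bond, and C3-C2 goes from triple to double. Signs aside, the labelled atoms bear 0.22 e less charge at the transition state than at the reactant end of the path. Take 100 steps computed alike whose labelled atoms bear over 0.10 e less charge, signs aside, at the transition state: acetonitrile in the conductor-like model lowers the barrier in 31 of them, leaves it about the same in 35 and raises it in 34; this step is among the 35 with about the same barrier; in SMD acetonitrile lowers this step's barrier.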